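The groups on the reacting atoms can be read straight from the drawn step, `C/[N:5]=[C:1](\C1CCCC1)[N:9]=[N+:4]=[N-:6]>>C[n:5]1[c:1](C2CCCC2)[n:9][n:4][n:6]1`. As drawn, from left to right, this step is an azide-tetrazole ring closure.

The reactant is `C/[N:5]=[C:1](/[N:9]=[N+:4]=[N-:6])C1CCCC1`. Its reacting atoms form a chain that runs from N5 through C1 and N9 to N4 and N6. N5 carries a methyl group and is joined to C1 by a double bond. C1 carries two groups besides that double bond: a cyclopentyl group, attached through one of its ring carbons, and the azide group, attached through N9. The cyclopentyl group is a saturated ring of five carbons. Within the azide group, N9 is doubly bonded to N4, which bears the formal positive charge, and N4 is doubly bonded to N6, the terminal atom, which bears the formal negative charge. N9, N4 and N6 carry no substituent, and no hydrogen stands on C1 or on any of the four nitrogens.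

The product is `Cn1nnnc1C1CCCC1`, which carries its labels as `C[n:5]1[c:1](C2CCCC2)[n:9][n:4][n:6]1`. Reactant and product are isomers, so the step takes place within one molecule and nothing enters or leaves. One bond forms, N5-N6, and it joins the two ends of the chain. The new ring has five members: C1, N9, N4, N6 and N5, which makes one carbon and four nitrogens. No bond breaks as drawn. C1-N9, a single bond in the reactant, gains double-bond character. N5-C1, the double bond of the reactant, drops to a single bond, and so does N9-N4 of the azide group. N4-N6 stays in place as a bond of the ring. The product is drawn with no formal charges, whereas the azide group of the reactant has a pair of them. The methyl group remains on N5 and the cyclopentyl group remains on C1, and these two substituted atoms stand next to each other in the ring, joined by the bond that was the double bond of the reactant.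

Energies are electronic, at B3LYP-D3(BJ)/def2-SVP in the gas phase, counted from the minimum at the reactant end of the path; how far a bond has come means the share made of its change in Wiberg bond order between the path's two ends. 13.2 kcal/mol is the barrier, -17.3 kcal/mol the reaction energy. The saddle point in numbers: N5-N6 2.18 Å (bond order 0.33). At the saddle point the forming bond has come 24% of its way; its class, 382 steps computed alike, has a median of 36%, with eight of ten from 23% to 39%: this step lies at the lower edge of that span, within a point of its end. Up to a reaction energy of +0.9 kcal/mol, their median, these steps make up the half with the lower reaction energies, with saddle points at a median of 25%; the other half at 38%: in this class the bonds have come less far at the saddle points of the steps with the lower reaction energies; this step is of the half with the lower reaction energies. Three classes, computed alike and ordered by their median reaction energies, each with that median and, behind it, the median of how far the bonds have come at its saddle points: a 1,3-dipolar cycloaddition of an azomethine imine to an alkyne, 57 steps: -58.7 kcal/mol, 24%; a [2+2] cycloaddition of two ketenes to a 4-alkylidene beta-lactone (the diketene type), 251 steps: -30.8 kcal/mol, 33%; this step's class, 382 steps: +0.9 kcal/mol, 36%. Within 13 points of the median of this step's class: there lie eight of ten or more of its steps, and so much a next step of the class has to allow for; less far the lower that next step's reaction energy. At the more reliable ωB97M-V/def2-TZVP the median reaction energy for this step's class would be about -5 kcal/mol in place of +0.9 kcal/mol, so over half of the steps counted for it are downhill, not uphill.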